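Let us start at the board with the two azides, `C[N:9]=[N+:6]=[N-:5]` and `C=CC[N:9]=[N+:6]=[N-:5]`. In the first, a methyl group sits on N9. In the second, an allyl group sits on that same atom, with a methylene joining N9 to a carbon-carbon double bond. Both meet the same partner, `[CH:2]#[C:1]Cc1ncco1`, which carries a ring of five atoms with one oxygen and one nitrogen. Its triple bond runs between C1 and C2: C1 bears the methylene that leads to the ring, and C2 bears a hydrogen.

Now we draw the whole step for the methyl member: `C[N:9]=[N+:6]=[N-:5].c1coc(C[C:1]#[CH:2])n1>>C[n:9]1[n:6][n:5][cH:2][c:1]1Cc1ncco1`. N9-C1 forms and N5-C2 forms, and the new ring runs through N9, N6, N5, C2 and C1. The group we have changed therefore stands directly on an atom that takes on a new bond, while N5 sits at the other end of the azide.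

That leaves us some questions. What does the swap do to the barrier? What happens at N9, and what happens at N5? Where does each step end?

Our convention for energies comes in here: unless something else is named, barriers are counted from the separated molecules and given in electronic energy, in the gas phase, at ωB97M-V/def2-TZVP//B3LYP-D3(BJ)/def2-SVP. On the barrier itself, from the methyl member to the allyl member the barrier in electronic energy above the separated molecules at ωB97M-V/def2-TZVP//B3LYP-D3(BJ)/def2-SVP in the gas phase goes down by 1.1 kcal/mol, from 17.6 kcal/mol to 16.5 kcal/mol.

Next we look at the two transition states. The group stands on N9, and the bond to ask about there is N9-C1. Then we turn to N5-C2. How long are these two bonds in the methyl member? For that member, N9-C1 at the transition state of the methyl member, 2.21 Å, is longer than N5-C2, 2.14 Å.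

A word on how we follow the progress of a bond: bond orders are Wiberg bond orders in the IAO basis, at B3LYP-D3(BJ)/def2-SVP. Now we set the members side by side, and the two members are about the same in the N9-C1 distance, the N5-C2 distance, the share of its change in bond order that N9-C1 has made and the share of its change in bond order that N5-C2 has made, all at the transition state. Which new bond has come further within each member? Here N5-C2 and N9-C1 are about equally far along at the transition state of the methyl member, and N5-C2 and N9-C1 are about equally far along at the transition state of the allyl member. Where do the two saddle points sit on the path? In the calculation, the transition state is early in both members.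

The step ends in `Cn1nncc1Cc1ncco1` and `C=CCn1nncc1Cc1ncco1`. Comparing these ends with their starting molecules, the reaction energy in electronic energy between the separate, relaxed molecules of the two sides at ωB97M-V/def2-TZVP//B3LYP-D3(BJ)/def2-SVP in the gas phase for the methyl member, -77.3 kcal/mol, and that for the allyl member, -78.1 kcal/mol, are about the same.

We come back to the two barriers again, and here the barrier in electronic energy above the separated molecules at B3LYP-D3(BJ)/def2-SVP in the gas phase for the allyl member, 9.2 kcal/mol, is lower than that for the methyl member, 10.9 kcal/mol.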